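Two bonds have to be made in `CS[CH:2]=[C:5]=O.CSC=[C:8]=[O:1]>>CS/C=[C:8]1/[C@@H:2](SC)[C:5](=O)[O:1]1`: C2-C8 and C5-O1. Nothing has to be broken outright as drawn: C2-C5 drops to a single bond, and C8-O1 drops to a single bond.

The two partners are one and the same compound, `CSC=C=O`. A sulfur atom bearing a methyl group is attached to a carbon with one hydrogen; that carbon is doubly bonded to a second carbon, which is in turn doubly bonded to oxygen. The labels give the two molecules different parts. In `CS[CH:2]=[C:5]=O`, the labelled atoms are C2, the carbon that bears the sulfur, and C5, the middle carbon; here the carbon-carbon double bond is the one that reacts, and the oxygen carries no label. In `CSC=[C:8]=[O:1]`, the labelled atoms are C8, the middle carbon, and O1, its oxygen; here the carbon-oxygen double bond is the one that reacts, and the carbon with the sulfur carries no label.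

As drawn, from left to right, this step is a [2+2] cycloaddition of two ketenes to a 4-alkylidene beta-lactone (the diketene type).

The product, `CS/C=C1\OC(=O)[C@@H]1SC`, holds a four-membered ring of three carbons and one oxygen. In `CS/C=[C:8]1/[C@@H:2](SC)[C:5](=O)[O:1]1`, C8 is bonded to C2 and O1 inside the ring, and it has a double bond to the carbon with the sulfur outside the ring. C5 is bonded to C2 and O1 and has kept its own oxygen as a carbonyl group. C2 has kept its hydrogen and its sulfur group. So each partner gives two ring atoms: C2 and C5 from one, C8 and O1 from the other.

To compare the two new bonds along the path, bond orders are Wiberg bond orders in the IAO basis. What is open can be put as questions. How high is the barrier? Where on the path does the transition state lie? Which of C2-C8 and C5-O1 has come further there? And do these two bonds change together, or one after the other?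

For the energies that now come in, unless something else is named, an energy here is an electronic energy at B3LYP-D3(BJ)/def2-SVP in the gas phase, and a barrier is counted from the complex of the two partners.

The account of the path begins with the two pairs of atoms that are to be bonded. 1% into the stretch of the path in which the bonds change, the electronic energy at B3LYP-D3(BJ)/def2-SVP in the gas phase stands at 14.5 kcal/mol above the complex of the two partners; C2-C8 is 2.44 Å long (bond order 0.09), C5-O1 is 2.74 Å long (0.02).

Next in view is the saddle point. The transition state lies at 37% of the stretch of the path in which the bonds change. Judged by how far the bond changes have come, the transition state is early. The same two pairs of atoms can now be read again at that place. 37% into the stretch of the path in which the bonds change, the electronic energy at B3LYP-D3(BJ)/def2-SVP in the gas phase stands at 24.2 kcal/mol above the complex of the two partners; C2-C8 is 1.80 Å long (bond order 0.54), C5-O1 is 2.45 Å long (0.10). At the transition state, C5-O1 is less advanced than C2-C8. The climb to this saddle point comes out as a 24.2 kcal/mol barrier in electronic energy above the complex of the two partners at B3LYP-D3(BJ)/def2-SVP in the gas phase, beside a 24.1 kcal/mol barrier in electronic energy above the complex of the two partners at ωB97M-V/def2-TZVP//B3LYP-D3(BJ)/def2-SVP in the gas phase.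

What remains is the sequence across the whole stretch. C2-C8 is half changed at 34% of the stretch of the path in which the bonds change, and C5-O1 is half changed at 69% of that stretch. Along the path C5-O1 lags behind C2-C8. Along the path the bonds change in one stage.

The remaining point to look at lies at the far edge of that stretch, with the same two pairs of atoms in view. 100% into the stretch of the path in which the bonds change, the electronic energy at B3LYP-D3(BJ)/def2-SVP in the gas phase stands at 10.6 kcal/mol below the complex of the two partners; C2-C8 is 1.51 Å long (bond order 0.96), C5-O1 is 1.44 Å long (0.92). At 100% of that stretch the path is not yet at its end: the energy there lies 10.4 kcal/mol above the minimum at the product end of the path. The calculation gives a reaction energy of -21.0 kcal/mol in electronic energy between the minima at the two ends of the path at B3LYP-D3(BJ)/def2-SVP in the gas phase.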